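Both reactions start from the same aryl azide, `[N-:5]=[N+:8]=[N:1]c1cccc(F)c1`, in which N1 carries the fluorinated aryl ring, N5 is the terminal nitrogen and N8 stands between them. The trifluoroacetyl member is drawn as `Fc1cccc([N:1]=[N+:8]=[N-:5])c1.O=C(C(F)(F)F)[CH:7]=[CH2:6]>>O=C(C(F)(F)F)[C@@H:7]1[N:5]=[N:8][N:1](c2cccc(F)c2)[CH2:6]1`. The cyanomethyl member is drawn as `Fc1cccc([N:1]=[N+:8]=[N-:5])c1.N#CC[CH:7]=[CH2:6]>>N#CC[C@H:7]1[N:5]=[N:8][N:1](c2cccc(F)c2)[CH2:6]1`. In each, the alkene has an unsubstituted methylene end, C6, and a substituted carbon, C7. Two bonds form, N1-C6 and N5-C7, and the product carries a five-membered ring of three nitrogens and two carbons. The one thing that differs is the group on C7, an atom that gains a bond. In the trifluoroacetyl member a carbonyl carbon is bonded directly to C7 and bears a trifluoromethyl group. In the cyanomethyl member a methylene carbon is bonded to C7, and the cyano group sits on that methylene.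

From these structures the forecaster reasoned that the attached carbonyl and its trifluoromethyl group would sharply lower the empty orbital of the alkene. It thought that the methylene of the other member would break conjugation and leave only a weak inductive pull. The forecaster concluded that the trifluoroacetyl member should have the lower barrier. It guessed a figure for the gap between the two barriers as well.

The level is ωB97M-V/def2-TZVP//B3LYP-D3(BJ)/def2-SVP in the gas phase, the energies are given in electronic energy and a barrier is counted from the separated molecules, unless something else is named. The blind forecast that the trifluoroacetyl member would have the lower barrier holds: the barrier in electronic energy above the separated molecules at ωB97M-V/def2-TZVP//B3LYP-D3(BJ)/def2-SVP in the gas phase for the cyanomethyl member, 18.4 kcal/mol, is higher than that for the trifluoroacetyl member, 14.4 kcal/mol. As for the size of the difference, the blind forecast of 7.0 kcal/mol for the gap by which the trifluoroacetyl member would lie below the other, both barriers taken in electronic energy above the separated molecules at ωB97M-V/def2-TZVP//B3LYP-D3(BJ)/def2-SVP in the gas phase, came out 3.0 kcal/mol too large. Read from one member to the other, the barrier in electronic energy above the separated molecules at ωB97M-V/def2-TZVP//B3LYP-D3(BJ)/def2-SVP in the gas phase of the trifluoroacetyl member lies 4.0 kcal/mol below that of the cyanomethyl member. Beside that figure stands a second pair of barriers: the barrier in electronic energy above the separated molecules at B3LYP-D3(BJ)/def2-SVP in the gas phase for the cyanomethyl member, 12.3 kcal/mol, is higher than that for the trifluoroacetyl member, 8.6 kcal/mol.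

What do the two transition states look like? In each, the reacting atoms form a ring of five atoms. The trifluoroacetyl member has an s-cis transition state, with the oxygen of the carbonyl group on the same side of its bond to C7 as the double bond C6-C7. The bond orders are of Wiberg's kind, in the IAO basis and the charges are IAO charges, at B3LYP-D3(BJ)/def2-SVP. The transition state is early in both members.

The changed group stands on C7. The bond to ask about next is N5-C7, the one that reaches that atom. The share of its change in bond order that N5-C7 has made at the transition state of the cyanomethyl member, 37%, is larger than that at the transition state of the trifluoroacetyl member, 30%. Then comes N1-C6, at the methylene end of the alkene: the share of its change in bond order that N1-C6 has made at the transition state of the trifluoroacetyl member, 43%, is larger than that at the transition state of the cyanomethyl member, 35%.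

The atoms of these bonds carry charges that can be set side by side. C7 is the atom with the changed group, and there the charge on C7 at the transition state of the trifluoroacetyl member, -0.23 e, is more negative than that at the transition state of the cyanomethyl member, -0.14 e. At its neighbour in the alkene, the charge on C6 at the transition state of the trifluoroacetyl member, -0.19 e, is more positive than that at the transition state of the cyanomethyl member, -0.25 e. The azide nitrogen that meets C6 comes next: the charge on N1 at the transition state of the trifluoroacetyl member, -0.14 e, is more positive than that at the transition state of the cyanomethyl member, -0.17 e. Where the step ends is a separate question, and on the product side the reaction energy in electronic energy between the separate, relaxed molecules of the two sides at ωB97M-V/def2-TZVP//B3LYP-D3(BJ)/def2-SVP in the gas phase for the trifluoroacetyl member, -27.0 kcal/mol, is higher than that for the cyanomethyl member, -31.4 kcal/mol.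

That leaves the terminal nitrogen N5, the atom that bonds to C7. The charge on N5 at the transition state of the trifluoroacetyl member, -0.11 e, is more positive than that at the transition state of the cyanomethyl member, -0.16 e. Does the charge on N5 at the transition state go along with the barrier in this pair?

In this pair the lower barrier in electronic energy above the separated molecules at ωB97M-V/def2-TZVP//B3LYP-D3(BJ)/def2-SVP in the gas phase goes with the less negative charge on N5 at the transition state.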